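`C=C[N:1]=[N+:3]=[N-:9].FC(F)(F)C[C:6]#[CH:5]`

One group changes: the vinyl group on N1 of `C=C[N:1]=[N+:3]=[N-:9]` is swapped for the isopropyl group of `CC(C)[N:1]=[N+:3]=[N-:9]`. Nothing else differs, and the partner in both reactions is `C#CCC(F)(F)F`. The vinyl group joins N1 through a carbon that has a double bond to its neighbour, while the isopropyl group joins N1 through a carbon that carries two methyl groups.

The vinyl reaction is drawn as `C=C[N:1]=[N+:3]=[N-:9].FC(F)(F)C[C:6]#[CH:5]>>C=C[n:1]1[n:3][n:9][cH:5][c:6]1CC(F)(F)F`, and the isopropyl reaction as `CC(C)[N:1]=[N+:3]=[N-:9].FC(F)(F)C[C:6]#[CH:5]>>CC(C)[n:1]1[n:3][n:9][cH:5][c:6]1CC(F)(F)F`. In each, N1-C6 forms and N9-C5 forms, closing the ring of the product. The group under study therefore sits directly on a reacting atom, one that gains a bond. C6 carries the side chain with the trifluoromethyl group, and C5 carries a hydrogen.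

How high is the barrier in each case? And does the transition state look any different with a new group on N1?

The setting, unless another is named: electronic energy, ωB97M-V/def2-TZVP//B3LYP-D3(BJ)/def2-SVP, the gas phase, with a barrier measured from the separated molecules. For the barrier, going from the vinyl member to the isopropyl member lowers the barrier in electronic energy above the separated molecules at ωB97M-V/def2-TZVP//B3LYP-D3(BJ)/def2-SVP in the gas phase by 1.2 kcal/mol, from 20.2 kcal/mol to 19.0 kcal/mol.

Now the transition states, one member at a time. The charges are IAO charges and the bond orders are of Wiberg's kind, in the IAO basis, at B3LYP-D3(BJ)/def2-SVP. The bond on the changed atom is N1-C6, and the obvious question is how it stands against N9-C5. In the vinyl member, N9-C5 and N1-C6 are about equally far along at the transition state of the vinyl member, with a synchronicity of 0.92 at the transition state of the vinyl member. In the isopropyl member, N9-C5 and N1-C6 are about equally far along at the transition state of the isopropyl member, with a synchronicity of 0.97 at the transition state of the isopropyl member. Across the pair, the two members are about the same in the mean share of their change in bond order that the two forming bonds have made and the charge on C5, all at the transition state. As for the position on the path, the transition state is early in both members.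

What about the charges on the atoms that are bonding? On the changed atom itself, the charge on N1 at the transition state of the vinyl member, -0.18 e, is more positive than that at the transition state of the isopropyl member, -0.22 e. At the other end of the three nitrogens, the charge on N9 at the transition state of the vinyl member, -0.13 e, is more positive than that at the transition state of the isopropyl member, -0.16 e. On the alkyne carbon that pairs with N1, the charge on C6 at the transition state of the isopropyl member, -0.03 e, is more negative than that at the transition state of the vinyl member, 0.00 e.

Where does each step end? For the two ring products, the reaction energy in electronic energy between the separate, relaxed molecules of the two sides at ωB97M-V/def2-TZVP//B3LYP-D3(BJ)/def2-SVP in the gas phase for the vinyl member, -71.7 kcal/mol, is higher than that for the isopropyl member, -75.8 kcal/mol.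

On a second look at the two barriers, the barrier in electronic energy above the separated molecules at B3LYP-D3(BJ)/def2-SVP in the gas phase for the vinyl member, 13.9 kcal/mol, and that for the isopropyl member, 13.3 kcal/mol, are about the same.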